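Notes to self on the formyl imidazole rearrangement. Start at the reactant end, where every bond is still as drawn. The reactant is `O=Cc1cnc[nH]1`, with labels `c1n[cH:7][c:8]([CH:6]=[O:2])[nH]1`. It is a five-membered ring holding two nitrogens. C8 is a ring carbon; it sits next to the ring nitrogen that bears a hydrogen, and it carries the aldehyde group outside the ring. That aldehyde is C6 with its oxygen O2. C7 is the ring carbon next to C8, and it bears one hydrogen.

The product is `[C-]1=[NH+]C=N[C@H]2O[C@@H]12`, with labels `C1=N[C@H:7]2[O:2][C@H:6]2[C-:8]=[NH+]1`. Reading the two drawings side by side gives the bond list. C6-C7 forms. O2-C7 forms. C8-C7 breaks. O2-C6 drops to a single bond. C6 keeps its bond to C8 throughout, so C6 ends up inserted between C8 and C7 and the ring becomes six-membered. O2 then bridges C6 and C7, which closes a three-membered ring fused onto the six-membered one. The drawing also puts a negative formal charge on C8 and a positive one on the neighbouring nitrogen.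

Questions to carry along the path. Where in the stretch of bond changes does the transition state lie? Do the three bonds at C7 change together or one after the other? How high is the climb?

Two conventions before any number goes down. For the bonds, by bond order is meant the Wiberg bond order in the IAO basis. For the energies, unless something else is named, an energy here is an electronic energy at B3LYP-D3(BJ)/def2-SVP in the gas phase, and a barrier is counted from the minimum at the reactant end of the path.

Now walk forward and watch C7, the atom that all three forming and breaking bonds share. The thing to check is how close C6 and O2 stand to C7 while C8 is still attached to it. The calculation gives this much: 26% into the stretch of the path in which the bonds change, the electronic energy at B3LYP-D3(BJ)/def2-SVP in the gas phase stands at 82.6 kcal/mol above the minimum at the reactant end of the path; C6-C7 is 1.88 Å long (bond order 0.24), O2-C7 is 2.41 Å long (0.05), C8-C7 is 1.68 Å long (1.08).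

Next thing to look for is the top of the path. The calculation finds that the transition state lies at 65% of the stretch of the path in which the bonds change. By the same calculation, judged by how far the bond changes have come, the transition state is central.

Then the sequence question, for the pairs where the calculation gives an answer. The calculation finds that along the path C6-C7 changes before O2-C7. It also finds that along the path C8-C7 changes before O2-C7. As for the overall form, along the path the bonds change in one stage.

The height comes next. At the top the calculation gives a barrier of 119.8 kcal/mol in electronic energy above the minimum at the reactant end of the path at B3LYP-D3(BJ)/def2-SVP in the gas phase. A single point on the same geometry gives a barrier of 121.3 kcal/mol in electronic energy above the minimum at the reactant end of the path at ωB97M-V/def2-TZVP//B3LYP-D3(BJ)/def2-SVP in the gas phase.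

Last stop is the product end. What to look at there is the three-membered ring of C6, C7 and O2, and the gap between C8 and C7. According to the calculation, 99% into the stretch of the path in which the bonds change, the electronic energy at B3LYP-D3(BJ)/def2-SVP in the gas phase stands at 93.1 kcal/mol above the minimum at the reactant end of the path; C6-C7 is 1.55 Å long (bond order 0.81), O2-C7 is 1.59 Å long (0.80), C8-C7 is 2.43 Å long (0.06).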